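Two partners meet here, and the groups on their reacting atoms can be read straight off the drawing: `C=CC[N+:2](=[CH2:1])[O-:5].FC(F)(F)[CH:6]=[CH2:4]>>C=CC[N:2]1[CH2:1][C@H:6](C(F)(F)F)[CH2:4][O:5]1`. In the nitrone `C=CC[N+:2](=[CH2:1])[O-:5]`, N2 carries the formal positive charge and has three neighbours: an allyl group, joined through its methylene carbon, C1 by a double bond, and O5 by a single bond. C1 is a bare methylene end with two hydrogens. O5 holds the formal negative charge and is bonded to N2 alone. In the alkene `[CH2:4]=[CH:6]C(F)(F)F`, C6 bears the trifluoromethyl group and one hydrogen, and C4 is a methylene end.

Which ends join which? The connectivity of the product `C=CC[N:2]1[CH2:1][C@H:6](C(F)(F)F)[CH2:4][O:5]1` settles it: C1 is bonded to C6, and O5 is bonded to C4. So N2, C1, C6, C4 and O5 close a ring of five atoms. In that ring the trifluoromethyl group stands on C6, the ring carbon between C1 and C4. C6 is a stereocentre in the product, drawn with one definite configuration.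

What happens to the bonds? Two bonds form, C1-C6 and O5-C4, in the same step. C1-N2 drops to a single bond, and C6-C4 drops to a single bond. The product carries no formal charge on N2 or O5. The allyl group stands on N2 on both sides of the arrow, its double bond drawn unchanged.

What shape does the step pass through? At the transition state the reacting atoms form a ring of five atoms, and the shape is exo.

How high is the barrier of this step?

Energies are electronic, at B3LYP-D3(BJ)/def2-SVP; the barrier is counted from the complex of the two partners; each number in a solvent rests on single points at the gas-phase geometries and is set against the gas phase; 0.5 kcal/mol or less counts as about the same. The calculation finds a barrier of 11.0 kcal/mol in the gas phase. For acetonitrile, the conductor-like model raises the barrier by 0.2 kcal/mol; SMD lowers it by 0.3 kcal/mol: both count as about the same as in the gas phase. For toluene, the conductor-like model raises the barrier by 0.1 kcal/mol; SMD lowers it by 0.1 kcal/mol: both count as about the same as in the gas phase. In the conductor-like model the barrier comes out about the same in acetonitrile and in toluene: 0.1 kcal/mol apart.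

What do the reacting atoms show at the saddle point?

By charge is meant the IAO charge. The labelled atoms are C1, N2 and O5 of the nitrone and C6 and C4 of the alkene: at them C1-C6 and O5-C4 form, C1-N2 and C6-C4 drop to single bonds, and N2-O5 is drawn single on both sides. At the transition state the labelled atoms bear 0.28 e less charge, signs aside, than at the reactant end of the path. In every 100 steps computed alike whose labelled atoms bear over 0.10 e less charge, signs aside, at the transition state, acetonitrile in the conductor-like model lowers the barrier in 31, raises it in 33 and leaves it about the same in 36: this step belongs to the 36 with about the same barrier; in SMD acetonitrile leaves this step's barrier about the same.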